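Bonds to make and break in `Brc1ccc([C:7]2=[CH:6][CH2:5]S[CH2:3]2)cc1>>Brc1ccc(-[c:7]2[cH:6][cH:5]s[cH:3]2)cc1.[H][H]`: H5-H3 forms, H5-C5 breaks and C3-H3 breaks.

As drawn, from left to right, this step is a loss of dihydrogen from a five-membered ring (a 1,4-elimination across the ring).

Reading the reactant: the ring holds five atoms, namely sulfur and the carbons C3, C5, C6 and C7. Both leaving hydrogens stand on ring carbons bonded to sulfur, H5 on C5 and H3 on C3. The bromophenyl group stands on C7, and C7 is double-bonded to C6. The sulfur lies between the two carbons that lose hydrogen, and the two hydrogens end up in one molecule of dihydrogen. Drawn with alternating bonds, the product ring has its double bonds in new places: C5-C6 and C7-C3 gain double-bond character, and C6-C7 drops to a single bond. The bromophenyl group stays on C7 from start to end.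

Now the geometries. The saddle point and the minima on both sides were optimised at B3LYP-D3(BJ)/def2-SVP in the gas phase. Every other level in these notes is a single point on those same geometries. Questions to keep open: How high is this saddle point above the reactant? What does each of the other levels give for that barrier? What does each give for the energy between the two sides? And how far does each barrier stand from the number at the geometry's own level?

Barriers come first. Unless something else is named, barriers are counted from the reactant at its lowest located minimum and given in electronic energy, in the gas phase, at B3LYP-D3(BJ)/def2-SVP. Starting with the geometry's own level, the step needs a 60.0 kcal/mol barrier above the reactant at its lowest located minimum, in electronic energy at B3LYP-D3(BJ)/def2-SVP in the gas phase. The first single point gives a 64.0 kcal/mol barrier above the reactant at its lowest located minimum, in electronic energy at M06-2X/def2-TZVP//B3LYP-D3(BJ)/def2-SVP in the gas phase. Next in line stands a 59.1 kcal/mol barrier above the reactant at its lowest located minimum, in electronic energy at PBE0-D3(BJ)/def2-TZVP//B3LYP-D3(BJ)/def2-SVP in the gas phase. The third single point brings a 62.8 kcal/mol barrier above the reactant at its lowest located minimum, in electronic energy at ωB97M-V/def2-TZVP//B3LYP-D3(BJ)/def2-SVP in the gas phase. The final two levels carry the same functional name and differ in basis set: one comes to a 64.6 kcal/mol barrier above the reactant at its lowest located minimum, in electronic energy at ωB97X-D/def2-TZVP//B3LYP-D3(BJ)/def2-SVP in the gas phase, the other to a 65.1 kcal/mol barrier above the reactant at its lowest located minimum, in electronic energy at ωB97X-D/def2-SVP//B3LYP-D3(BJ)/def2-SVP in the gas phase.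

Now the two sides of the step as separate molecules, the reactant on one side, the product ring and dihydrogen on the other. The geometry's own level has a reaction energy of 15.7 kcal/mol between the separate, relaxed molecules of the two sides, in electronic energy at B3LYP-D3(BJ)/def2-SVP in the gas phase. Keeping the same order of levels, the next two are a reaction energy of 14.1 kcal/mol between the separate, relaxed molecules of the two sides, in electronic energy at M06-2X/def2-TZVP//B3LYP-D3(BJ)/def2-SVP in the gas phase and a reaction energy of 16.3 kcal/mol between the separate, relaxed molecules of the two sides, in electronic energy at PBE0-D3(BJ)/def2-TZVP//B3LYP-D3(BJ)/def2-SVP in the gas phase. The third single point has a reaction energy of 15.5 kcal/mol between the separate, relaxed molecules of the two sides, in electronic energy at ωB97M-V/def2-TZVP//B3LYP-D3(BJ)/def2-SVP in the gas phase. The pair with the shared name has a reaction energy of 16.2 kcal/mol between the separate, relaxed molecules of the two sides, in electronic energy at ωB97X-D/def2-TZVP//B3LYP-D3(BJ)/def2-SVP in the gas phase and a reaction energy of 18.9 kcal/mol between the separate, relaxed molecules of the two sides, in electronic energy at ωB97X-D/def2-SVP//B3LYP-D3(BJ)/def2-SVP in the gas phase.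

Back to the barrier, level by level, each set against the geometry's own level. In electronic energy in the gas phase, the change from B3LYP-D3(BJ)/def2-SVP to M06-2X/def2-TZVP//B3LYP-D3(BJ)/def2-SVP raises the barrier, counted from the reactant at its lowest located minimum, by 4.0 kcal/mol. For the next level, in electronic energy in the gas phase, the change from B3LYP-D3(BJ)/def2-SVP to PBE0-D3(BJ)/def2-TZVP//B3LYP-D3(BJ)/def2-SVP moves the barrier, counted from the reactant at its lowest located minimum, by 0.9 kcal/mol: the two values count as about the same. For the third single point, in electronic energy in the gas phase, the change from B3LYP-D3(BJ)/def2-SVP to ωB97M-V/def2-TZVP//B3LYP-D3(BJ)/def2-SVP raises the barrier, counted from the reactant at its lowest located minimum, by 2.8 kcal/mol. Turning to the pair with the shared name, in electronic energy in the gas phase, the change from B3LYP-D3(BJ)/def2-SVP to ωB97X-D/def2-TZVP//B3LYP-D3(BJ)/def2-SVP raises the barrier, counted from the reactant at its lowest located minimum, by 4.6 kcal/mol. In electronic energy in the gas phase, the change from B3LYP-D3(BJ)/def2-SVP to ωB97X-D/def2-SVP//B3LYP-D3(BJ)/def2-SVP raises the barrier, counted from the reactant at its lowest located minimum, by 5.1 kcal/mol.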